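`COC(=O)[N-:6][N+:2](C)=[CH2:1].C[C:8]#[C:4]CO`

C1-C4, N6-C8, C1-N2 and C4-C8 are the bonds at stake in `COC(=O)[N-:6][N+:2](C)=[CH2:1].C[C:8]#[C:4]CO>>COC(=O)[N:6]1[N:2](C)[CH2:1][C:4](CO)=[C:8]1C`. The step drawn here, read from left to right, is a 1,3-dipolar cycloaddition of an azomethine imine to an alkyne. On the left stand two molecules. One is the azomethine imine `[CH2:1]=[N+:2](C)[N-:6]C(=O)OC`: C1 is a methylene end, doubly bonded to N2, which carries a methyl group and the formal positive charge. N2 is singly bonded to N6, which carries the formal negative charge and a methoxycarbonyl group. The other is the alkyne `C[C:8]#[C:4]CO`, in which C8 carries a methyl group and C4 a hydroxymethyl group. On the right stands one molecule, `COC(=O)[N:6]1[C:8](C)=[C:4](CO)[CH2:1][N:2]1C`, a five-membered ring with two adjacent nitrogen atoms. C1-C4 is a new bond, joining the methylene end to the carbon with the hydroxymethyl group. N6-C8 is the other new bond, joining the nitrogen with the methoxycarbonyl group to the carbon with the methyl group. C1-N2 drops to a single bond. C4-C8, a triple bond on the left, stands as a double bond on the right. No pair of bonded atoms is parted outright. The formal charges on N2 and N6 are absent on the right. A reaction energy is the difference between the separate, relaxed molecules of the two sides; the geometries come from B3LYP-D3(BJ)/def2-SVP and stay the same at both levels; all energies are electronic energies in the gas phase. This step's reaction energy is -59.5 kcal/mol at B3LYP/def2-SVP and -68.2 kcal/mol at B3LYP-D3(BJ)/def2-SVP; that is a shift of -8.7 kcal/mol. Among the 137 steps counted for this class, the shift has a median of -7.9 kcal/mol, eight of ten from -9.4 kcal/mol to -6.8 kcal/mol; this step, one of those counted, lies inside that span. Given a further step of the class, take 7.9 kcal/mol off the value at B3LYP/def2-SVP, and the result estimates that step's reaction energy at B3LYP-D3(BJ)/def2-SVP, usually to within 1.5 kcal/mol (how far that span reaches from its median); that margin is on the change of level alone. On this step: -59.5 kcal/mol less 7.9 kcal/mol gives -67.4 kcal/mol; at B3LYP-D3(BJ)/def2-SVP the calculation gives -68.2 kcal/mol; the difference, 0.8 kcal/mol, is inside the margin.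

How often such an estimate holds was counted on some computed cases of the class; for further cases it may hold less often.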